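Note to self on this pair. Both members are five-membered rings, drawn as `O=[c:3]1[o:4][c:9](-c2ccccc2F)[n:7][n:6]1C1CC1` and `O=[c:3]1[o:4][c:9](-c2ccc(C(F)(F)F)cc2)[n:7][n:6]1C1CC1`. In each ring, C9 carries the aryl group, N6 carries the cyclopropyl group, C3 carries the exocyclic carbonyl oxygen, O4 links C3 to C9, and N7 links C9 to N6. The aryl group is the one thing that differs: 2-fluorophenyl in one member, 4-(trifluoromethyl)phenyl in the other. The fluorine sits ortho on its aryl ring, the trifluoromethyl group para on its own. The step as drawn for the first member: `O=[c:3]1[o:4][c:9](-c2ccccc2F)[n:7][n:6]1C1CC1>>O=[C:3]=[O:4].Fc1ccccc1[C:9]#[N+:7][N-:6]C1CC1`. C9-O4 breaks and N6-C3 breaks. The ring opens and carbon dioxide leaves. The varied group stands directly on C9, an atom that loses a bond.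

Before any energy, a forecast made from the structures alone. The forecaster reasoned that C9 would become electron poor as C9-O4 stretched. The forecaster expected the aryl ring to help most where it withdrew little from C9. A para trifluoromethyl group should drain density from that site and should raise the barrier. The forecaster thought the ortho fluorine would withdraw too, but that it would donate lone-pair density into the ring. It concluded that the fluorine would perturb the barrier less, and that the 2-fluorophenyl member would have the lower barrier by a small gap.

Here the level is ωB97M-V/def2-TZVP//B3LYP-D3(BJ)/def2-SVP in the gas phase, energies are told in electronic energy and a barrier is measured from the minimum at the reactant end of the path, save where something else is named. The blind forecast that the 2-fluorophenyl member would have the lower barrier holds: the barrier in electronic energy above the minimum at the reactant end of the path at ωB97M-V/def2-TZVP//B3LYP-D3(BJ)/def2-SVP in the gas phase for the 2-fluorophenyl member, 59.9 kcal/mol, is lower than that for the 4-(trifluoromethyl)phenyl member, 62.7 kcal/mol. The barrier in electronic energy above the minimum at the reactant end of the path at ωB97M-V/def2-TZVP//B3LYP-D3(BJ)/def2-SVP in the gas phase of the 4-(trifluoromethyl)phenyl member lies 2.8 kcal/mol above that of the 2-fluorophenyl member. On the size of that gap, the blind forecast of 1.2 kcal/mol for the gap by which the 2-fluorophenyl member would lie below the other, both barriers taken in electronic energy above the minimum at the reactant end of the path at ωB97M-V/def2-TZVP//B3LYP-D3(BJ)/def2-SVP in the gas phase, came out 1.6 kcal/mol too small, which counts as a hit.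

Now the two transition states. By bond order is meant the Wiberg bond order in the IAO basis, at B3LYP-D3(BJ)/def2-SVP. Two bonds break, C9-O4 at the carbon with the varied group and N6-C3 at the carbonyl carbon. Taking each member in turn, at the transition state of the 2-fluorophenyl member, N6-C3 is less advanced than C9-O4. Likewise, at the transition state of the 4-(trifluoromethyl)phenyl member, N6-C3 is less advanced than C9-O4. Set side by side, the two members are about the same in the C9-O4 distance, the N6-C3 distance, the mean share of their change in bond order that the two breaking bonds have made and the synchronicity, all at the transition state. As for the place on the path, the transition state is late in both members.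

The step ends with `O=C=O` in both members, beside `Fc1ccccc1C#[N+][N-]C1CC1` in one and `FC(F)(F)c1ccc(C#[N+][N-]C2CC2)cc1` in the other. For those end points, the reaction energy in electronic energy between the minima at the two ends of the path at ωB97M-V/def2-TZVP//B3LYP-D3(BJ)/def2-SVP in the gas phase for the 4-(trifluoromethyl)phenyl member, 47.5 kcal/mol, is higher than that for the 2-fluorophenyl member, 46.1 kcal/mol.

One further pair of barriers for these notes. The 2-fluorophenyl member has a 53.5 kcal/mol barrier in electronic energy above the minimum at the reactant end of the path at B3LYP-D3(BJ)/def2-SVP in the gas phase for the 2-fluorophenyl member. The 4-(trifluoromethyl)phenyl member has a 55.7 kcal/mol barrier in electronic energy above the minimum at the reactant end of the path at B3LYP-D3(BJ)/def2-SVP in the gas phase for the 4-(trifluoromethyl)phenyl member.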